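On seeing `C(c1cc(c(O)c(c1)C#N)[C:7]#[CH:2])(=O)N1c2c(S(=O)(=O)C1)cccc2.c1c(ccc(c1)[N:3]=[N+:1]=[N-:9])OC>>O(C)c1ccc(-[n:3]2[c:7]([cH:2][n:9][n:1]2)-c2c(c(C#N)cc(c2)C(N2c3ccccc3S(=O)(=O)C2)=O)O)cc1`, the forecaster pictured a single concerted act, with the new bonds forming asynchronously and no intermediate between reactants and product. The drawing shows a cycloaddition of an azide to a terminal alkyne that gives the 1,5-triazole. In the substrate C7 is bonded to the arene and C2 is the terminal carbon. In the anisyl azide N3 is bonded to the methoxyphenyl ring, N9 is the terminal nitrogen and N1 stands between them. The bonds C2-N9 and C7-N3 form. The product holds a five-membered triazole ring.

The forecaster reasoned that the azide would have to bend at its central nitrogen and the alkyne away from linearity. The forecaster judged this distortion to be the main part of the barrier, and it reasoned that the gain from the new ring would come only beyond the transition state. The forecaster reasoned that the cyano group and the amide carbonyl would lower the acceptor orbitals of the alkyne, and that the methoxyphenyl azide would donate into them. That should help slightly. The forecaster argued that contacts between the partners in the reactant pair would be partly lost at the ordered transition state. The two aryl groups would also stand next to each other in this orientation, and that should twist the rings out of conjugation at some cost. The forecaster concluded with one figure for the barrier.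

For the geometry, the forecaster reasoned that the unhindered terminal carbon C2 could approach N9 closely, so that C2-N9 should be the more advanced bond. The forecaster argued that C7 would meet N3 with its own aryl group in a hindered contact, and that the aryl group on C7 could stabilise the charge building up there. C7-N3 should therefore be the less advanced bond, with a length to match.

The neural network potential OrbMol v2 yielded the coordinates and energies. The potential imitates ωB97M-V/def2-TZVPD. A small network taught on like steps at the potential's target DFT level corrected both geometries and energies. Values are gas-phase electronic energy, counted from the two partners' complex. This step has a barrier of 25.2 kcal/mol. The blind guess of 23.0 kcal/mol for the barrier lay 2.2 kcal/mol too low. For the step as a whole there stands a reaction energy that comes to -60.3 kcal/mol between the two end minima. In the product the computation shows C2-N9 measuring 1.36 Å at the end of the path and C7-N3 measuring 1.36 Å at the product end. One arrangement and conformer of the partners was followed, and a lower one may exist.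

The charges and the Wiberg bond orders are those of GFN2-xTB. How far have the changing bonds come at the saddle point? The new bonds show a bond order of 0.32 for C2-N9 in the transition state and a bond order of 0.21 for C7-N3. The alkyne carbons are joined with a bond order of 2.50 for C2-C7. The azide chain shows a bond order of 1.42 for N3-N1 and a bond order of 2.08 for N1-N9.

Turning to distances, the optimised structure has C2-N9 at 2.05 Å at the transition state. The forecast of 2.03 Å for C2-N9 ended up 0.02 Å too short. The saddle point also has C7-N3 of length 2.22 Å at the transition state. The forecast of 2.30 Å for C7-N3 lay 0.08 Å too long. A hydrogen bond that is not drawn joins a hydroxyl hydrogen of the substrate to N3 at the transition state.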